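In `[H]/N=[C:1](\[N:2](C)C)[CH2:4][C:6]#C` the carbon C1 carries three groups: an imine nitrogen with its hydrogen, the dimethylamino nitrogen N2, and the methylene carbon C4. C4 in turn is joined to C6, the inner carbon of a terminal alkyne. N2 bears two methyl groups and is bonded to C1 alone among the reacting atoms. The products are `N=[C:1]=[CH2:4]` and `C#[C:6][N:2](C)C`. Reading one side against the other shows what has to happen. The dimethylamino group leaves C1 and ends on the alkyne carbon: N2-C1 breaks and N2-C6 forms. The alkyne is cut off from the methylene group: C4-C6 breaks. What remains of the amidine is a three-atom chain of cumulated double bonds, in which C4-C1 rises to a double bond. One bond forms and two bonds break in the same step, and one molecule turns into two.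

The four atoms C1, N2, C6 and C4 are the only ones whose bonding changes. At the saddle point the reacting atoms form a ring of four atoms, in which N2 and C6 face each other across the C1-C4 edge. The saddle point and the minima on both sides of it were optimised at B3LYP-D3(BJ)/def2-SVP in the gas phase; each further level is a single point on those structures.

How high is the barrier of such an exchange across four atoms? How much energy separates the two ends of the path? And by how much does each answer depend on the level that is asked? For the bookkeeping, energies are given in electronic energy at B3LYP-D3(BJ)/def2-SVP in the gas phase, unless something else is named, and a barrier is counted from the minimum at the reactant end of the path. At the geometry's own level the calculation finds a barrier in electronic energy above the minimum at the reactant end of the path at B3LYP-D3(BJ)/def2-SVP in the gas phase that comes to 84.3 kcal/mol. The two fragments are reached with a 34.8 kcal/mol reaction energy in electronic energy between the minima at the two ends of the path at B3LYP-D3(BJ)/def2-SVP in the gas phase.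

The nearest relative in name comes next, with the same basis set. As computed, going from B3LYP-D3(BJ)/def2-SVP to B3LYP/def2-SVP//B3LYP-D3(BJ)/def2-SVP, in electronic energy in the gas phase, raises the barrier, counted from the minimum at the reactant end of the path, by 2.2 kcal/mol. The result is a barrier in electronic energy above the minimum at the reactant end of the path at B3LYP/def2-SVP//B3LYP-D3(BJ)/def2-SVP in the gas phase that comes to 86.5 kcal/mol. The ends of the path are then separated by a 33.7 kcal/mol reaction energy in electronic energy between the minima at the two ends of the path at B3LYP/def2-SVP//B3LYP-D3(BJ)/def2-SVP in the gas phase.

The two remaining levels share another basis set. For the one, going from B3LYP-D3(BJ)/def2-SVP to M06-2X/def2-TZVP//B3LYP-D3(BJ)/def2-SVP, in electronic energy in the gas phase, raises the barrier, counted from the minimum at the reactant end of the path, by 2.3 kcal/mol. This leaves a barrier in electronic energy above the minimum at the reactant end of the path at M06-2X/def2-TZVP//B3LYP-D3(BJ)/def2-SVP in the gas phase that comes to 86.6 kcal/mol, and the step as a whole has a 34.8 kcal/mol reaction energy in electronic energy between the minima at the two ends of the path at M06-2X/def2-TZVP//B3LYP-D3(BJ)/def2-SVP in the gas phase.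

For the other, going from B3LYP-D3(BJ)/def2-SVP to ωB97M-V/def2-TZVP//B3LYP-D3(BJ)/def2-SVP, in electronic energy in the gas phase, raises the barrier, counted from the minimum at the reactant end of the path, by 3.1 kcal/mol. The single points here yield a barrier in electronic energy above the minimum at the reactant end of the path at ωB97M-V/def2-TZVP//B3LYP-D3(BJ)/def2-SVP in the gas phase that comes to 87.4 kcal/mol. The fragmentation itself comes with a 36.2 kcal/mol reaction energy in electronic energy between the minima at the two ends of the path at ωB97M-V/def2-TZVP//B3LYP-D3(BJ)/def2-SVP in the gas phase.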